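What can be trusted before any calculation? Only the drawing, so start there. The nitrone `C/[N+:6]([O-:2])=[CH:7]/c1cccc(Cl)c1` has three atoms in its reacting stretch: O2, which bears the formal negative charge, N6, which bears the formal positive charge and a methyl group, and C7, which bears one hydrogen and a chlorophenyl ring. O2 carries no other group. The alkyne `FC[C:3]#[CH:5]` has two reacting carbons: C5 bears one hydrogen, and C3 bears a fluoromethyl group.

Which atom meets which? The two ends of the nitrone, O2 and C7, must each find a carbon of the triple bond, and there are two ways to do that. One way is drawn as `C/[N+:6]([O-:2])=[CH:7]/c1cccc(Cl)c1.FC[C:3]#[CH:5]>>C[N:6]1[O:2][C:3](CF)=[CH:5][C@H:7]1c1cccc(Cl)c1`: C7-C5 forms and O2-C3 forms, and the substituted carbon comes to sit on oxygen in `CN1OC(CF)=C[C@H]1c1cccc(Cl)c1`. The other way is drawn as `C/[N+:6]([O-:2])=[CH:7]/c1cccc(Cl)c1.FC[C:3]#[CH:5]>>C[N:6]1[O:2][CH:5]=[C:3](CF)[C@H:7]1c1cccc(Cl)c1`: C7-C3 forms and O2-C5 forms, and the substituted carbon comes to sit on carbon in `C[N:6]1[O:2][CH:5]=[C:3](CF)[C@H:7]1c1cccc(Cl)c1`. Each product is a ring of five atoms. In both products, C7-N6 drops to a single bond and C3-C5 drops from a triple to a double bond. The two products have the same atoms and differ only in where the fluoromethyl group stands on the ring. Does that difference matter on the way there? The drawing alone cannot answer this; it can only prompt a forecast.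

The forecaster reasoned that the fluoromethyl group would polarize the triple bond only weakly, and that the size of the groups and the match of frontier orbitals would then decide. The forecaster argued that C7 should pair with the bare C5 and the small O2 with C3. The rival pairing would set the fluoromethyl group next to the chlorophenyl ring. That arrangement was thought to be less favourable for a nitrone. The forecaster expected that the path with the substituted carbon at oxygen would have the lower barrier.

For the energies, the setting, unless another is named: electronic energy, ωB97M-V/def2-TZVP//B3LYP-D3(BJ)/def2-SVP, the gas phase, with a barrier measured from the separated molecules. The blind forecast that the substituted carbon at oxygen path would have the lower barrier does not hold: the barrier in electronic energy above the separated molecules at ωB97M-V/def2-TZVP//B3LYP-D3(BJ)/def2-SVP in the gas phase on the substituted carbon at oxygen path, 12.3 kcal/mol, and that on the substituted carbon at carbon path, 11.4 kcal/mol, are about the same.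

What do the two saddle points look like? At each one the reacting atoms form a ring of five atoms. Which distances have to be known? Those of the two forming bonds: the optimised structures have 2.15 Å for C7-C5 and 2.10 Å for O2-C3 at the transition state of the substituted carbon at oxygen path, against 2.23 Å for C7-C3 and 2.00 Å for O2-C5 at the transition state of the substituted carbon at carbon path.

How wide is the gap between the two barriers, and can a path be named on it? The barrier in electronic energy above the separated molecules at ωB97M-V/def2-TZVP//B3LYP-D3(BJ)/def2-SVP in the gas phase of the substituted carbon at carbon path and that of the substituted carbon at oxygen path lie 0.9 kcal/mol apart, which counts as about the same. The substituted carbon at carbon path and the substituted carbon at oxygen path lie too close to name a winner.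

What remains to compare is the saddle points themselves. A distance says where two atoms stand, and it needs a yardstick of bonding beside it. Bond orders are Wiberg bond orders in the IAO basis, at B3LYP-D3(BJ)/def2-SVP. How far have the forming bonds come on each path? The mean share of their change in bond order that the two forming bonds have made at the transition state of the substituted carbon at oxygen path, 33%, and that at the transition state of the substituted carbon at carbon path, 32%, are about the same. Where does that place the saddle points along the way? The transition state is early in both paths. Do the two forming bonds keep pace with each other? The synchronicity at the transition state of the substituted carbon at carbon path, 0.95, is larger than that at the transition state of the substituted carbon at oxygen path, 0.89. Bond by bond, at the transition state of the substituted carbon at carbon path, O2-C5 and C7-C3 are about equally far along.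

How do the two products compare? The reaction energy in electronic energy between the separate, relaxed molecules of the two sides at ωB97M-V/def2-TZVP//B3LYP-D3(BJ)/def2-SVP in the gas phase on the substituted carbon at oxygen path, -49.1 kcal/mol, and that on the substituted carbon at carbon path, -49.9 kcal/mol, are about the same. A sceptic also asks what the two barriers look like at the level used for the geometries. The barrier in electronic energy above the separated molecules at B3LYP-D3(BJ)/def2-SVP in the gas phase on the substituted carbon at oxygen path, 8.3 kcal/mol, is higher than that on the substituted carbon at carbon path, 6.5 kcal/mol.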